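`C[C:7]1=[C:6](F)[C:1](=[O:3])[C:8](=[O:10])[O:2]1`

The bonds to be made and broken, from O2-C8 to C1-C6, are read off the reaction as drawn: `C[C:7]1=[C:6](F)[C:1](=[O:3])[C:8](=[O:10])[O:2]1>>C[C:7]([C:6](F)=[C:1]=[O:3])=[O:2].[C-:8]#[O+:10]`. As drawn, from left to right, this step is a loss of carbon monoxide from a furan-2,3-dione to an alpha-oxoketene.

The left side is one molecule, `C[C:7]1=[C:6](F)[C:1](=[O:3])[C:8](=[O:10])[O:2]1`, built on a five-membered ring. Its ring atoms run O2, C7, C6, C1, C8, with a methyl group on C7, fluorine on C6, and carbonyl oxygens O3 on C1 and O10 on C8. The right side holds two molecules: the open-chain `C[C:7](=[O:2])[C:6](F)=[C:1]=[O:3]` and carbon monoxide, `[C-:8]#[O+:10]`. O2-C8 breaks and C8-C1 breaks, which frees C8 with O10. No bond forms between atoms that are unbonded on the left. O2-C7 rises to a double bond, the ketone group of the open chain. C6-C7 drops to a single bond. C1-C6 rises to a double bond, completing the ketene unit. C8-O10, double in the ring, is drawn triple in carbon monoxide, with a negative formal charge on C8 and a positive one on O10.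

All energies are electronic energies in the gas phase; a reaction energy is the difference between the separate, relaxed molecules of the two sides; the two levels differ in how the energy is computed, not in the structures: the geometries are those of B3LYP-D3(BJ)/def2-SVP. This step's reaction energy is 28.6 kcal/mol at B3LYP-D3(BJ)/def2-SVP and 22.2 kcal/mol at B3LYP-D3(BJ)/def2-TZVP; that is a shift of -6.4 kcal/mol. Over 350 counted steps of this class, the same change of level shifts the reaction energy by -6.6 kcal/mol in the median, by -7.7 kcal/mol to -6.1 kcal/mol in eight of ten; this step is among those counted and lies inside that span. For a further step of this class, its reaction energy at B3LYP-D3(BJ)/def2-SVP less 6.6 kcal/mol stands for the one at B3LYP-D3(BJ)/def2-TZVP; 1.1 kcal/mol is the margin, that span's farthest reach from its median; that margin is on the change of level alone. Worked on this step, 28.6 kcal/mol less 6.6 kcal/mol makes 22.0 kcal/mol; the calculation at B3LYP-D3(BJ)/def2-TZVP has 22.2 kcal/mol; the two values lie 0.2 kcal/mol apart, inside the margin.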